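How do I read this reaction from its structures, and what do I do with the barrier of a step like this one?

Start with the reaction as drawn: `CC[C:3](C)=[N+:8]=[N-:2].C1CC1[C:7]#[CH:5]>>CC[C@:3]1(C)[N:8]=[N:2][CH:5]=[C:7]1C1CC1`. In the diazo compound, C3 bears a methyl group and an ethyl group and has no hydrogen. C3 is doubly bonded to N8, which carries a formal positive charge, and N8 is doubly bonded to N2, which carries a formal negative charge. In the alkyne, a triple bond joins C7 and C5; C7 bears a cyclopropyl group, a ring of three carbons, and C5 bears one hydrogen.

As drawn, from left to right, this step is a 1,3-dipolar cycloaddition of a diazo compound to an alkyne.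

Now take the atoms one pair at a time. The chain C3, N8, N2 from one molecule meets the unit C7, C5 from the other. Two bonds form, and the labels tell you which: C3-C7 is a new bond, and N2-C5 is a new bond. Put in words, the carbon with the methyl and ethyl groups joins the alkyne carbon with the cyclopropyl group, and the end nitrogen joins the alkyne carbon with the hydrogen. No bond breaks as drawn. C3-N8 drops to a single bond, and C7-C5 drops to a double bond. At the saddle point the reacting atoms form a ring of five atoms.

The product, `CC[C@:3]1(C)[N:8]=[N:2][CH:5]=[C:7]1C1CC1`, contains a new five-membered ring made of C3, N8, N2, C5 and C7. C3 now bears four different groups: methyl, ethyl, N8 and C7. N8 and N2 carry no formal charge, C5 keeps its hydrogen, and C7 keeps its cyclopropyl group.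

Both barriers count from the separated molecules, at B3LYP-D3(BJ)/def2-SVP, with geometries and harmonic frequencies of that level, as ideal gases at 298.15 K and 1 atm each; in this class two molecules meet at the saddle point. From electronic to Gibbs free energy a barrier adds three changes: zero-point energy, thermal enthalpy, and entropy times minus the temperature. The barrier goes from 10.8 kcal/mol in electronic energy to 24.5 kcal/mol in free energy: by +13.7 kcal/mol. The entropy term alone comes to +13.2 kcal/mol: at the saddle point two molecules move as one unit, and free motion has turned into vibration. Four in five of 227 counted reactions of the class show a correction from +11.6 kcal/mol to +14.4 kcal/mol, median +12.8 kcal/mol; here it lies inside that range. Adding 12.8 kcal/mol to the electronic barrier of each of these reactions gave the one in free energy to within 1.6 kcal/mol in at least four cases in five: the margin to keep. 10.8 kcal/mol plus 12.8 kcal/mol makes 23.6 kcal/mol; computed: 24.5 kcal/mol; the gap, 0.9 kcal/mol, lies inside the margin.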